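How far does the barrier of this cycloaddition depend on the calculation behind it, and what should I allow for on the next step of the same kind?

Let us begin with the drawing: `CC(=O)[N-:6][N+:5](C)=[CH2:7].COC(=O)O[CH:2]=[CH2:4]>>COC(=O)O[C@H:2]1[CH2:7][N:5](C)[N:6](C(C)=O)[CH2:4]1`. As drawn, from left to right, this step is a 1,3-dipolar cycloaddition of an azomethine imine to an alkene.

One molecule offers a chain of three reacting atoms, C7, N5 and N6. C7 is a methylene end, carrying two hydrogens and a double bond to N5. N5 stands in the middle of the chain and bears a methyl group and the formal positive charge. N6 bears the formal negative charge and an acetyl group, whose carbonyl carbon is bonded directly to it; N6 has no hydrogen.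

The other molecule offers two reacting atoms, C2 and C4, joined by a double bond. C4 is a terminal methylene with two hydrogens and no substituent. C2 carries one hydrogen and the oxygen of a methyl carbonate group. The carbonate group, the acetyl group and the methyl group on N5 are drawn unchanged on both sides.

Two bonds form in this step. C7-C2 forms between the methylene end of the chain and the oxygen-bearing carbon of the alkene, and N6-C4 forms between the acetyl-bearing nitrogen and the terminal methylene. C7-N5 drops to a single bond, and C2-C4 drops to a single bond.

The product has a saturated five-membered ring of C2, C7, N5, N6 and C4, with the two nitrogens as neighbours and no formal charges. C2 now bears the carbonate oxygen, one hydrogen and two ring carbons, and it is drawn with a defined configuration. The transition state that the calculation locates for this step has the exo shape.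

Both barriers are electronic energies in the gas phase, counted from the separated molecules, on geometries from B3LYP-D3(BJ)/def2-SVP. At B3LYP-D3(BJ)/def2-SVP this step's barrier is 7.2 kcal/mol, at B3LYP-D3(BJ)/def2-TZVP 11.4 kcal/mol: a move by +4.2 kcal/mol. The class's own record, 95 steps computed alike: a median move of +4.2 kcal/mol, eight of ten from +3.5 kcal/mol to +5.0 kcal/mol: this step lies inside that span. A next step of this class computed alike: its barrier at B3LYP-D3(BJ)/def2-SVP plus the class's median, give or take 0.8 kcal/mol, is what to expect at B3LYP-D3(BJ)/def2-TZVP: it held in eight of ten or more of these steps. For this step the sum is 11.4 kcal/mol and the barrier at B3LYP-D3(BJ)/def2-TZVP 11.4 kcal/mol: 0.0 kcal/mol apart, within the allowance; with nothing added the two barriers lie 4.2 kcal/mol apart; this step is one of the 95 steps counted.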